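Next to the reacting atoms in `CC(=O)[C@H]1[C@H](N(C)C)[C@@H:5]2[C:8](=O)[O:1][C@H:3]1[CH:4]=[CH:2]2>>O=[C:8]=[O:1].CC(=O)[C@H]1[C@H](N(C)C)[CH:5]=[CH:2][CH:4]=[CH:3]1` sit two groups: a dimethylamino group on the carbon bonded to C5 and an acetyl group on the carbon bonded to C3. The step drawn here, read from left to right, is a retro-Diels-Alder loss of carbon dioxide from the bicyclic adduct of a 2-pyrone and an alkene.

The left side is a single molecule, a bicycle with C5 and C3 as its bridgeheads, each carrying one hydrogen. Three bridges link them: C8 and O1 as a ring ester, with a carbonyl oxygen on C8; C2 and C4 as a double bond; and the two carbons that carry the amine and the ketone. C5 holds C8 and C2, and C3 holds O1 and C4. Any two of these bridges make up a six-membered ring.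

The right side has two molecules. One is carbon dioxide, made of C8, O1 and the carbonyl oxygen. The other is a cyclohexadiene whose ring carries the amine and the ketone on two neighbouring saturated carbons, with C5, C2, C4 and C3 as its diene.

Two bonds break: C5-C8 is lost and C3-O1 is lost. No pair of atoms unbonded on the left is bonded on the right. O1-C8 rises to a double bond. C5-C2 rises to a double bond, C4-C3 rises to a double bond, and C2-C4 drops to a single bond. C5 and C3 are drawn with a fixed configuration on the left and as alkene carbons on the right.

Each reaction energy is taken between the separate, relaxed molecules of the two sides; one set of geometries, optimised at B3LYP-D3(BJ)/def2-SVP, serves both levels; the energies are electronic, in the gas phase. This step's reaction energy is -0.6 kcal/mol at B3LYP-D3(BJ)/def2-SVP and 0.6 kcal/mol at ωB97M-V/def2-TZVP; the shift is +1.2 kcal/mol; so the reaction energy changes sign with the level. For this class (384 counted steps), the same change of level shifts the reaction energy by +1.5 kcal/mol in the median, by +0.7 kcal/mol to +2.7 kcal/mol in eight of ten; this step, one of those counted, lies inside that span. For a further step of this class, the reaction energy at ωB97M-V/def2-TZVP is estimated as the one at B3LYP-D3(BJ)/def2-SVP plus 1.5 kcal/mol, give or take 1.2 kcal/mol, that span's farthest reach from its median; what the margin covers is the shift's spread among the counted steps, not the error of either level. For this step the rule yields -0.6 kcal/mol plus 1.5 kcal/mol, that is 0.9 kcal/mol; at ωB97M-V/def2-TZVP the calculation gives 0.6 kcal/mol, 0.3 kcal/mol away, inside the margin.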